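In `N#C[C@@H:5]1[C:1](=O)[CH:2]=[C:4]1Oc1ccccc1>>N#C/[CH:5]=[C:4](/Oc1ccccc1)[CH:2]=[C:1]=O`, the one bond to be broken is C1-C5, and none has to be made. As drawn, from left to right, this step is an electrocyclic ring opening of a cyclobutenone to a vinylketene.

What is the starting molecule? It is `N#C[C@@H:5]1[C:1](=O)[CH:2]=[C:4]1Oc1ccccc1`, a ring of four carbon atoms: C1, C2, C4 and C5. C1 carries the carbonyl oxygen and is bonded to C2 and to C5. C2 bears one hydrogen and is double-bonded to C4. C4 carries a phenoxy group through its oxygen and closes the ring to C5. C5 bears one hydrogen and a cyano group, and it is the one stereocentre of the molecule.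

Which bond breaks? C1-C5 breaks. It joins the carbonyl carbon to the carbon with the cyano group, and with it the ring is lost. The other three ring bonds stay in place.

What happens to those three? C2-C4, the double bond of the ring, drops to a single bond. C1-C2 rises to a double bond. C4-C5 rises to a double bond as well.

What is new in the product? The open chain `N#C/[CH:5]=[C:4](\[CH:2]=[C:1]=O)Oc1ccccc1` has a ketene unit, with C1 bearing the oxygen and C2 its one hydrogen. C5 is no longer a stereocentre. It is now an alkene carbon with its hydrogen and cyano group, and the structure is drawn with the cyano group and the phenoxy group on opposite sides of C4-C5.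

Electronic energies in the gas phase, barriers from the minimum at the reactant end of the path; both levels on geometries from B3LYP-D3(BJ)/def2-SVP. This step's barrier is 19.1 kcal/mol at B3LYP/def2-SVP and 18.1 kcal/mol at B3LYP-D3(BJ)/def2-SVP: it moves by -1.0 kcal/mol. The class's own record, 91 steps computed alike: a median move of -0.6 kcal/mol, eight of ten from -1.0 kcal/mol to -0.3 kcal/mol: this step lies at the lower edge of that span. A next step of this class computed alike: its barrier at B3LYP/def2-SVP plus the class's median, give or take 0.4 kcal/mol, is what to expect at B3LYP-D3(BJ)/def2-SVP: it held in eight of ten or more of these steps. For this step too the sum came within the allowance: 18.5 kcal/mol, 0.4 kcal/mol from its barrier at B3LYP-D3(BJ)/def2-SVP.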